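The forecaster's first thought, looking at `O=[C:5]([OH:7])[CH:6](O)[C:8]#[CH:3]`, was that this would be a decarboxylation running through a ring. Let us draw what it drew. The carboxyl carbon C5 sits on C6, and C6 carries a hydroxyl group and the alkyne carbon C8, which ends in C3. Count round from the acid hydrogen: H7, O7, C5, C6, C8, C3, six atoms. In that ring C3-H7 forms, O7-H7 breaks and C6-C5 breaks. What remains is `C=C=CO` and `O=C=O`.

Now the reasoning toward the barrier. The forecaster reasoned that the hydroxyl group on C6 would feed lone-pair density into the developing double bond between C6 and C8. It expected this to steady whatever character builds on C6 as the bond to C5 stretches, and it expected a cheaper climb from that. Against this, the forecaster thought the alkyne should be a poor taker of hydrogen, since its linear end would have to bend to receive H7. The forecaster argued that the departure of carbon dioxide would pull the reaction along, while the hydrogen transfer and the loss of the triple bond should cost energy at the top. From that balance it guessed its barrier.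

Then the geometry. The forecaster pictured the transfer as roughly synchronous, and it expected the heavy-atom bond to be somewhat more stretched than the hydrogen shift is advanced. It guessed a stretched C6-C5 and an O7-H7 drawn out with the hydrogen about midway to C3. The forecaster concluded that the transition state would sit centrally, since it thought each change would be about midway.

We turn to the calculation, and we start with the shape of the ring. At the start it gives O7-H7 measuring 0.97 Å at the reactant end of the path and C6-C5 measuring 1.55 Å. At the saddle point it gives lengths of 1.32 Å for C3-H7 and 1.34 Å for O7-H7 and 1.83 Å for C6-C5 at the transition state. As for the course of the path, the path runs in one stage.

How far has each bond come? A word on conventions: charges are IAO charges and bond orders are Wiberg bond orders in the IAO basis, at B3LYP-D3(BJ)/def2-SVP. For the acid bond the calculation finds that O7-H7 has covered 57% of the way to its product bond order at the transition state, and for the new bond to carbon that C3-H7 has covered 48% of the way to its product bond order. For the carbon-carbon bond, C6-C5 has covered 39% of the way to its product bond order. Setting the two breaking bonds side by side, the bond order of O7-H7 at the transition state, 0.36, is smaller than that of C6-C5, 0.56, and at the transition state, O7-H7 is further along than C6-C5. So the guess that the heavy-atom bond would be somewhat ahead of the hydrogen shift does not hold. Over the whole ring, on average the three forming and breaking bonds stand at 48% of their change in bond order at the transition state.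

What does the hydrogen carry while it crosses? The calculation puts 0.37 e on H7 at the reactant end of the path and 0.29 e on H7 at the transition state. On the receiving carbon it puts -0.20 e on C3 at the reactant end of the path and -0.30 e on C3 at the transition state.

Now the energies, and again the convention comes in front: barriers are counted from the minimum at the reactant end of the path; unless something else is named they are given in electronic energy, in the gas phase, at ωB97M-V/def2-TZVP//B3LYP-D3(BJ)/def2-SVP. For the climb the calculation gives a 38.6 kcal/mol barrier in electronic energy above the minimum at the reactant end of the path at ωB97M-V/def2-TZVP//B3LYP-D3(BJ)/def2-SVP in the gas phase. Across the whole step it gives a reaction energy of -13.0 kcal/mol in electronic energy between the minima at the two ends of the path at ωB97M-V/def2-TZVP//B3LYP-D3(BJ)/def2-SVP in the gas phase.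

We go through the guesses one by one. On the height of the climb, the blind forecast of 36.0 kcal/mol for the barrier in electronic energy above the minimum at the reactant end of the path at ωB97M-V/def2-TZVP//B3LYP-D3(BJ)/def2-SVP in the gas phase came out 2.6 kcal/mol too low. On the acid bond, the blind forecast of 1.30 Å for O7-H7 at the transition state came out 0.04 Å too short, which counts as a hit. On the bond that releases carbon dioxide, the forecast of 2.10 Å for C6-C5 came out 0.27 Å too long. On where the saddle point lies, the blind forecast that the transition state would be central holds: the transition state is central.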